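`[CH2:2]=[O+:7][O-:6].COc1cccc([CH:5]=[CH2:4])c1`

C2-C5 and O6-C4 are the bonds you have to make, and you find their atoms in the reaction as drawn: `[CH2:2]=[O+:7][O-:6].COc1cccc([CH:5]=[CH2:4])c1>>COc1cccc([C@@H:5]2[CH2:2][O:7][O:6][CH2:4]2)c1`. The step drawn here, read from left to right, is a 1,3-dipolar cycloaddition of a carbonyl oxide to an alkene. What do you have on the left? One molecule is a chain of three heavy atoms: C2, a methylene carbon with two hydrogens, is double-bonded to O7, and O7 is bonded to O6. O7 carries a formal positive charge and O6 a formal negative charge. The other molecule is an alkene. Its C5 bears one hydrogen and a benzene ring, and that ring has a methoxy group meta to C5. Its C4 is a methylene end with two hydrogens. And on the right? You have one neutral molecule with a five-membered ring, made up of C5, C2, O7, O6 and C4, with the two oxygens bonded to each other. The benzene ring hangs on C5, which keeps its one hydrogen. C2-C5 forms on one side of the ring, and O6-C4 forms on the other. Does any pair of atoms lose its bond altogether? No: C2-O7 drops to a single bond, and C5-C4 drops to a single bond. Neither O7 nor O6 carries a formal charge on the right. Electronic energies in the gas phase are used throughout; the two levels differ in how the energy is computed, not in the structures: the geometries are those of B3LYP-D3(BJ)/def2-SVP; each reaction energy is taken between the separate, relaxed molecules of the two sides. At B3LYP-D3(BJ)/def2-SVP this step's reaction energy is -65.4 kcal/mol; at ωB97M-V/def2-TZVP it is -69.5 kcal/mol, a shift of -4.1 kcal/mol. Within the class, over 241 counted steps, the shift has its median at -4.2 kcal/mol; -5.1 kcal/mol to -3.0 kcal/mol holds eight of ten; this step, one of those counted, lies inside that span. For a further step in this class, its reaction energy at B3LYP-D3(BJ)/def2-SVP less 4.2 kcal/mol stands for the one at ωB97M-V/def2-TZVP, allowing 1.2 kcal/mol (how far that span reaches from its median); the margin is on the shift between the two levels alone, not on how accurate either level is. For this step the rule yields -65.4 kcal/mol less 4.2 kcal/mol, that is -69.6 kcal/mol, where ωB97M-V/def2-TZVP gives -69.5 kcal/mol, 0.1 kcal/mol away, inside the margin.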